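B: How high is the barrier for this step: `C([CH:2]=[CH2:1])N(C(=O)c1c(O)nn2c1cccc2)c1[c:5]c(c(Oc2ccccc2)cc1C)C(C)C>>c1ccc(Oc2cc(C)c3[c:5]([CH2:1][CH:2]CN3C(c3c(O)nn4ccccc34)=O)c2C(C)C)cc1`?

A: Start with the structures. C5 is the aryl carbon drawn with the unpaired electron. Its two ring neighbours are the carbon bearing the isopropyl group and the carbon bearing the nitrogen. That nitrogen also bears the carbonyl group and the allyl group, whose double bond runs from C2 to the terminal carbon C1.

B: Which bonds have to change?

A: C1-C5 forms. C1-C2 falls to a single bond. Nothing breaks as drawn. In the product C2 carries the unpaired electron, and C1 is a methylene group in the new ring.

B: What is the class of this step?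

A: The reaction is a six-membered ring closure by an aryl radical onto an allyl group.

B: The open questions, then. How close are C1 and C5 in the transition state? And what has become of the double bond there?

A: The reactant has C1-C2 of length 1.32 Å at the path's start. The transition state shows a C1-C5 length of 2.33 Å in the transition state and a C1-C2 distance of 1.35 Å at the transition state.

B: And in the product?

A: The product has C1-C5 of length 1.52 Å at the product end of the path and a C1-C2 distance of 1.49 Å at the path's end.

B: Now the energies. What are they based on?

A: For the energies, values are gas-phase electronic energy, counted from the starting minimum. The neural network potential OrbMol v2 supplied both energies and geometries.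

B: What is the barrier, then?

A: The step has a 4.5 kcal/mol barrier. The barrier belongs to a single starting conformer.

B: And where does the step finish?

A: The computation gives a reaction energy of -35.2 kcal/mol between the two end minima. The potential imitates ωB97M-V with def2-TZVPD.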